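`CC[C:4](CC)=[C:2]=O.CO[C:8]#[CH:9]`

Two ethyl groups sit on C4 of the ketene, and the neighbouring C2 carries the oxygen, while in the alkyne a methoxy group sits on C8 through its oxygen and a single hydrogen sits on C9: `CC[C:4](CC)=[C:2]=O.CO[C:8]#[CH:9]>>CC[C:4]1(CC)[C:2](=O)[CH:9]=[C:8]1OC`.

The step drawn here, read from left to right, is a [2+2] cycloaddition of a ketene with an alkyne to a cyclobutenone.

The ketene is diethylketene, in which C4, C2 and the oxygen form a chain joined by two double bonds. The alkyne is methoxyacetylene, with C8 and C9 joined by a triple bond at the end of the molecule. Two bonds form between the molecules: C4-C8 links the ethyl-bearing carbon of the ketene to the oxygen-bearing carbon of the alkyne, and C2-C9 links the carbonyl carbon of the ketene to the alkyne carbon with the hydrogen. C4-C2 drops to a single bond. C9-C8, triple on the left of the drawing, is a double bond on the right. C4, C2, C9 and C8 make up the four-membered ring of the product, and C2 stands in it as a ketone carbon.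

The geometries are those optimised in the gas phase, and a solvent model enters by single-point energies on them; as its zero a barrier has the separated molecules; one level serves throughout, B3LYP-D3(BJ)/def2-SVP, and the energies are electronic. The barrier of this step is 14.6 kcal/mol in the gas phase, 13.0 kcal/mol in a conductor-like polarizable continuum model of toluene; the shift with the change of medium is -1.6 kcal/mol. With 102 steps of this class counted, the barrier shifts by a median of -0.9 kcal/mol, in eight of ten steps by -1.5 kcal/mol to -0.2 kcal/mol; this step belongs to those counted and lies below that span. For a further step that belongs to this class, the barrier in the conductor-like model of toluene is estimated as the one in the gas phase less 0.9 kcal/mol, the margin being 0.7 kcal/mol (so far does the span reach from its median); the margin speaks of the shift alone and leaves open whether the continuum model is right; with 0.7 kcal/mol of margin on 0.9 kcal/mol, eight cases of ten share the sign of the shift, while its size runs from -1.5 kcal/mol to -0.2 kcal/mol: which way is settled, how far is not. Taking this step as the case, 14.6 kcal/mol less 0.9 kcal/mol is 13.7 kcal/mol; the barrier computed in the conductor-like model of toluene is 13.0 kcal/mol, and that leaves 0.7 kcal/mol, inside the margin; had nothing been taken off, 1.6 kcal/mol would lie between the two; the margin goes by the span's longer side, so a step past the end that lies nearer the median may still be inside it.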